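Which bonds change in the step `COC(=O)[C:3](C(C)=O)=[N+:2]=[N-:1].C1[CH:9]=[CH:5]1>>COC(=O)[C@:3]1(C(C)=O)[N:2]=[N:1][C@@H:5]2C[C@H:9]12`, and what barrier does the calculation give for it?

The ring of the reacting atoms at the saddle point has five atoms: N1, N2, C3, C9 and C5. Three of them come from the diazo compound `COC(=O)[C:3](=[N+:2]=[N-:1])C(C)=O` and two from cyclopropene `[CH:5]1=[CH:9]C1`. In the diazo compound, C3 carries the methyl ester group and the acetyl group and is doubly bonded to N2. N2 bears the formal positive charge and is doubly bonded to the terminal N1, which bears the formal negative charge. In cyclopropene, C5 and C9 are the two alkene carbons of a three-membered ring whose third member is a methylene carbon.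

The chain C3, N2, N1 has a carbon end and a nitrogen end. The new C3-C9 bond joins the carbon end to one alkene carbon, and the new N1-C5 bond joins the nitrogen end to the other. These two bonds form in the same step. In the product, C3 has four neighbours: the ester carbon, the acetyl carbon, N2 and C9. C3-N2 drops to a single bond, and C9-C5 drops to a single bond. N2-N1 is drawn as a double bond on both sides of the arrow. The product `COC(=O)[C@:3]1(C(C)=O)[N:2]=[N:1][C@@H:5]2C[C@@H:9]21` keeps the three-membered ring with its methylene carbon, and that ring shares C5-C9 with a new ring made of C3, N2, N1, C5 and C9.

Energies are electronic, at B3LYP-D3(BJ)/def2-SVP; the barrier is counted from the complex of the two partners; each number in a solvent rests on single points at the gas-phase geometries and is set against the gas phase; 0.5 kcal/mol or less counts as about the same. For this step the calculation gives a barrier of 14.8 kcal/mol in the gas phase. In acetonitrile the conductor-like model raises the barrier by 0.5 kcal/mol and SMD leaves it unchanged to the tenth of a kcal/mol: both count as about the same as in the gas phase. In toluene the conductor-like model raises the barrier by 0.3 kcal/mol and SMD leaves it unchanged to the tenth of a kcal/mol: both count as about the same as in the gas phase. Between the two solvents in the conductor-like model the barrier differs by 0.2 kcal/mol, which counts as about the same. The charges are IAO charges. The labelled atoms are N1 and N2 of the diazo group, C3 with its two carbonyl groups, and the alkene carbons C5 and C9 of cyclopropene; at them C3-C9 and N1-C5 form, C3-N2 and C9-C5 drop to a single bond, and N2-N1 is drawn double on both sides. At the transition state the labelled atoms bear 0.17 e less charge, signs aside, than at the reactant end of the path. Take 100 steps computed alike whose labelled atoms bear over 0.10 e less charge, signs aside, at the transition state: acetonitrile in the conductor-like model lowers the barrier in 31 of them, leaves it about the same in 36 and raises it in 33; this step is among the 36 with about the same barrier; in SMD acetonitrile leaves this step's barrier about the same.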